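Start with what you can read off the drawing, `C1C[N+:4]([O-:7])=[CH:6]C1.C[C:3](C=O)=[CH2:8]>>C[C@:3]1(C=O)[O:7][N:4]2CCC[C@H:6]2[CH2:8]1`. The ring of five atoms holds the nitrone, with O7 on N4 and a double bond from N4 to C6. The alkene partner has a methylene end, C8, and a substituted end, C3, which bears a methyl group and a formyl group. Two bonds form, C6-C8 and O7-C3, so a new ring closes.

Now make one change: put a nitro group in place of the formyl group, and you have `[CH2:8]=[C:3](C)[N+](=O)[O-]` as the partner. Where does the change sit? On C3 itself, an atom of the forming bond O7-C3.

What would you expect from the structures alone? The forecaster reasoned that the nitrone carbon C6 would attack C8 and that negative charge would build at C3. It reasoned that the barrier would depend mainly on how well the group on C3 would stabilise that charge. It judged the nitro group to be the much stronger acceptor. The forecaster expected the nitro member to have the lower barrier, and it guessed a size for the gap.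

Unless something else is named, an energy here is an electronic energy at ωB97M-V/def2-TZVP on geometries from B3LYP-D3(BJ)/def2-SVP in the gas phase and a barrier is counted from the separated molecules. The blind forecast that the nitro member would have the lower barrier holds: the barrier in electronic energy above the separated molecules at ωB97M-V/def2-TZVP//B3LYP-D3(BJ)/def2-SVP in the gas phase for the nitro member, 6.4 kcal/mol, is lower than that for the formyl member, 8.2 kcal/mol. On the size of the gap, the blind forecast of 3.0 kcal/mol for the gap by which the nitro member would lie below the other, both barriers taken in electronic energy above the separated molecules at ωB97M-V/def2-TZVP//B3LYP-D3(BJ)/def2-SVP in the gas phase, came out 1.2 kcal/mol too large, which counts as a hit. In the calculation, the barrier in electronic energy above the separated molecules at ωB97M-V/def2-TZVP//B3LYP-D3(BJ)/def2-SVP in the gas phase of the nitro member lies 1.8 kcal/mol below that of the formyl member.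

Now look at each transition state. The formyl member's is endo and s-cis, the nitro member's endo. The changed group stands on C3. The bond to ask about next is O7-C3. O7-C3 at the transition state of the formyl member, 2.29 Å, is longer than that bond at the transition state of the nitro member, 2.18 Å.

By bond order is meant the Wiberg bond order in the IAO basis, at B3LYP-D3(BJ)/def2-SVP. With that in hand, take the other forming bond, C6-C8, and the progress of both bonds. The two members are about the same in the C6-C8 distance, the share of its change in bond order that C6-C8 has made and the share of its change in bond order that O7-C3 has made, all at the transition state. Within each member, at the transition state of the formyl member, C6-C8 is further along than O7-C3, and C6-C8 is further along than O7-C3 at the transition state of the nitro member. Where on the path do these saddle points sit? The transition state is early in both members.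

And where does the step end? The reaction energy in electronic energy between the separate, relaxed molecules of the two sides at ωB97M-V/def2-TZVP//B3LYP-D3(BJ)/def2-SVP in the gas phase for the nitro member, -37.7 kcal/mol, is lower than that for the formyl member, -30.3 kcal/mol. For a second look at the barriers, the barrier in electronic energy above the separated molecules at B3LYP-D3(BJ)/def2-SVP in the gas phase for the formyl member, 1.1 kcal/mol, is higher than that for the nitro member, -0.4 kcal/mol.

Does the O7-C3 distance at the transition state go along with the barrier here?

In this pair the lower barrier in electronic energy above the separated molecules at ωB97M-V/def2-TZVP//B3LYP-D3(BJ)/def2-SVP in the gas phase goes with the shorter O7-C3 distance at the transition state.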